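The reaction as drawn is `CC[N+:3](=[CH2:1])[O-:2].C[C:5]#[C:9]c1ccco1>>CC[N:3]1[CH2:1][C:5](C)=[C:9](c2ccco2)[O:2]1`. In the left-hand molecule N3 carries an ethyl group and a positive formal charge, and it has two neighbours that react: C1, a methylene end joined to N3 by a double bond, and O2, which bears a negative formal charge. The second molecule has a triple bond between C5 and C9. A methyl group sits on C5, and a furan ring sits on C9, attached through the ring carbon next to the ring oxygen.

As drawn, from left to right, this step is a 1,3-dipolar cycloaddition of a nitrone to an alkyne.

The right-hand side, `CC[N:3]1[CH2:1][C:5](C)=[C:9](c2ccco2)[O:2]1`, has C1 joined to C5 and O2 joined to C9, so a five-membered ring closes that holds C1, C5, C9, O2 and N3. Two bonds form, C1-C5 and O2-C9. C1-N3 drops to a single bond, and C5-C9 is drawn as a double bond in the ring. The methyl group stays on C5, the furan ring on C9 and the ethyl group on N3, and no formal charge remains on the right.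

The setting, unless another is named: electronic energy, B3LYP-D3(BJ)/def2-SVP, the gas phase, with a barrier measured from the complex of the two partners. By bond order is meant the Wiberg bond order in the IAO basis, by charge the IAO charge. The atoms to look at along the path are C1 and C5, and O2 and C9. 1% of the way along the stretch of the path in which the bonds change, the electronic energy at B3LYP-D3(BJ)/def2-SVP in the gas phase lies 6.9 kcal/mol above the complex of the two partners; C1-C5 measures 2.63 Å (bond order 0.06), O2-C9 measures 2.58 Å (0.05).

With C1-C5 and O2-C9 as the bonds to follow, where does the transition state lie? The transition state comes at 35% of the stretch of the path in which the bonds change.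

How high is the barrier on the way to C1-C5 and O2-C9? The calculation finds a barrier of 14.9 kcal/mol at B3LYP-D3(BJ)/def2-SVP in the gas phase, in electronic energy, above the complex of the two partners. Beside it stands a barrier of 19.1 kcal/mol at ωB97M-V/def2-TZVP//B3LYP-D3(BJ)/def2-SVP in the gas phase, in electronic energy, above the complex of the two partners.

Which of the two new bonds, C1-C5 or O2-C9, has come further at the transition state? C1-C5 is further along than O2-C9 at the transition state.

How far have the two forming bonds come there? At the transition state the two forming bonds stand, on average, at 31% of their change in bond order; under 40% counts as early and over 60% as late, so it is early; the per cent of the stretch measures something else, the place on the way.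

Do C1-C5 and O2-C9 change together or one after the other? Along the path O2-C9 lags behind C1-C5. C1-C5 is half changed at 41% of the stretch of the path in which the bonds change, and O2-C9 is half changed at 64% of that stretch. Along the path the bonds change in one stage.

What do C1-C5 and O2-C9 measure further on? 97% of the way along the stretch of the path in which the bonds change, the electronic energy at B3LYP-D3(BJ)/def2-SVP in the gas phase lies 25.4 kcal/mol below the complex of the two partners; C1-C5 measures 1.53 Å (bond order 0.97), O2-C9 measures 1.49 Å (0.93). The point at 97% of that stretch is not the path's end: its energy stands 15.0 kcal/mol above the minimum at the product end of the path. The step has a -40.4 kcal/mol reaction energy at B3LYP-D3(BJ)/def2-SVP in the gas phase, in electronic energy, between the minima at the two ends of the path.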